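Two new bonds have to be made in `N#CC[N:8]=[N+:9]=[N-:6].COC(OC)[C:2](C)=[CH2:4]>>COC(OC)[C@:2]1(C)[N:8](CC#N)[N:9]=[N:6][CH2:4]1`: N8-C2 and N6-C4. Nothing has to be broken outright. C2-C4 drops to a single bond, and N8-N9 drops to a single bond as well.

Reading this as somebody who would have to set it up, I see two molecules on the left. One is the azide `N#CC[N:8]=[N+:9]=[N-:6]`, a chain of three nitrogens, N8, N9 and N6, where N8 carries a methylene group that bears the cyano group. The other is the alkene `[CH2:4]=[C:2](C)C(OC)OC`, whose double bond runs from C2 to C4. C4 is a methylene end. C2 carries a methyl group and a carbon with two methoxy groups on it.

Following the labels across the arrow, N8 ends up on C2 and N6 ends up on C4, so the nitrogen with the chain goes to the substituted carbon and the terminal nitrogen goes to the methylene end. The drawn product `COC(OC)[C@@:2]1(C)[CH2:4][N:6]=[N:9][N:8]1CC#N` has a five-membered ring of N8, N9, N6, C4 and C2. The cyano group and the methoxy groups stay outside that ring, and the drawing changes no bond to them.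

The step drawn here, read from left to right, is a 1,3-dipolar cycloaddition of an azide to an alkene.

What I want from the calculation is plain: how high the climb is, where the top lies, and how the two ends of the path compare. One convention comes along with any number here: energies are given in electronic energy at B3LYP-D3(BJ)/def2-SVP in the gas phase and a barrier is counted from the complex of the two partners, unless something else is named. For the bonds, by bond order is meant the Wiberg bond order in the IAO basis.

Start with the gap between N8 and C2 and the gap between N6 and C4. 2% into the stretch of the path in which the bonds change, the electronic energy at B3LYP-D3(BJ)/def2-SVP in the gas phase stands at 9.3 kcal/mol above the complex of the two partners; N8-C2 is 2.54 Å long (bond order 0.05), N6-C4 is 2.58 Å long (0.06).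

Where does the transition state lie? The transition state comes at 42% of the stretch of the path in which the bonds change.

How high is the barrier? The calculation gives a 16.5 kcal/mol barrier above the complex of the two partners, in electronic energy at B3LYP-D3(BJ)/def2-SVP in the gas phase. Right beside that stands a 22.0 kcal/mol barrier above the complex of the two partners, in electronic energy at ωB97M-V/def2-TZVP//B3LYP-D3(BJ)/def2-SVP in the gas phase.

Is the transition state early or late? Early or late is judged here by the bond orders: on average the two forming bonds have come 33% of their way at the transition state (early under 40%, late over 60%), which makes it early; the place on the way, in per cent of the stretch, is a second measure. The path has a single stage.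

Now look again at N8 and C2, and at N6 and C4. 49% into the stretch of the path in which the bonds change, the electronic energy at B3LYP-D3(BJ)/def2-SVP in the gas phase stands at 16.2 kcal/mol above the complex of the two partners; N8-C2 is 2.17 Å long (bond order 0.33), N6-C4 is 2.02 Å long (0.47).

The path goes on beyond the point at 49% of that stretch: the energy there is still 40.8 kcal/mol above the minimum at the product end of the path. The whole step has a reaction energy that comes to -24.6 kcal/mol between the minima at the two ends of the path, in electronic energy at B3LYP-D3(BJ)/def2-SVP in the gas phase.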